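Bonds to make and break, read off `C[N+:5](C)([C:2]1([CH3:8])CCCC1)[O-:9]>>C1CC[C:2](=[CH2:8])C1.C[N:5](C)[OH:9]`: H8-O9 forms, H8-C8 breaks, C2-N5 breaks.

As drawn, from left to right, this step is a Cope elimination.

The one reactant, `[CH3:8][C:2]1([N+:5](C)(C)[O-:9])CCCC1`, is an amine oxide. N5 carries a formal plus charge and four single bonds: to two methyl groups, to O9 and to C2. O9 carries the formal minus charge, has N5 as its only neighbour and bears no hydrogen. C2 is a quaternary carbon of a five-membered carbocycle: besides N5 it bears the methyl carbon C8 and two ring methylene groups. C8 has three hydrogens, and H8 is one of them. The chain O9, N5, C2, C8, H8 links all the reacting atoms within the one molecule.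

The step turns this one molecule into two. C8-C2 rises to a double bond, which gives `[CH2:8]=[C:2]1CCCC1`: C2 now bears an exocyclic methylene, and C8 is that methylene end with two hydrogens. The other product is `C[N:5](C)[OH:9]`, with neutral N5 bonded to its two methyl groups and O9, and with O9, also neutral, now a hydroxyl oxygen carrying H8.

In this class one molecule passes through the saddle point; its barriers here are measured from the reactant at its lowest located minimum, at B3LYP-D3(BJ)/def2-SVP, on that level's own geometries and harmonic frequencies, the gas ideal at 1 atm, 298.15 K.

Three terms lead from the electronic barrier to the free energy of activation: zero-point energy, thermal enthalpy, and minus the temperature times the entropy, each as a change.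

This step shows 21.8 kcal/mol as electronic barrier and 16.6 kcal/mol in free energy, hence a correction of -5.2 kcal/mol.

Taken alone the entropy term amounts to -1.3 kcal/mol; with one molecule, translation is kept and rotation nearly so, and what changes is vibration.

86 steps counted for the class: a median correction of -4.5 kcal/mol, four in five between -5.5 kcal/mol and -3.5 kcal/mol; this step's correction lies inside that range.

On a further step of the class take 4.5 kcal/mol off the electronic barrier and keep a margin of 1.0 kcal/mol: that held in at least four of five counted steps.

Here: 21.8 kcal/mol less 4.5 kcal/mol leaves 17.3 kcal/mol, against 16.6 kcal/mol computed: 0.7 kcal/mol apart, inside the margin. With the geometries unchanged, a better level, ωB97M-V/def2-TZVP, gives this step an electronic barrier of 31.2 kcal/mol.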